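`O=C1CC[N+:3](=[CH2:7])[N-:6]1.C[C:8]#[C:2]c1cccc(Cl)c1`

The bonds to be made, and the multiple bonds to be given up, all lie among C7, N3, N6, C2 and C8 in this reaction: `O=C1CC[N+:3](=[CH2:7])[N-:6]1.C[C:8]#[C:2]c1cccc(Cl)c1>>C[C:8]1=[C:2](c2cccc(Cl)c2)[CH2:7][N:3]2CCC(=O)[N:6]21`. The left-hand molecule is built on a five-membered ring with two adjacent nitrogens, a carbonyl carbon and two methylene carbons. N6 is bonded to the carbonyl carbon and carries a formal minus charge. N3 is bonded to a ring methylene group, carries a formal plus charge and has a double bond out of the ring to C7, a methylene end. The other molecule is an alkyne, with C8 and C2 joined by a triple bond. C8 bears a methyl group, and C2 bears a phenyl ring with a chlorine at the meta position. The methylene end of the ring molecule meets the aryl-bearing alkyne carbon, and C7-C2 forms. In the same step N6 meets the methyl-bearing alkyne carbon, and N6-C8 forms. C7-N3 drops to a single bond and C2-C8 drops to a double bond. The product gains a new five-membered ring. N3 and N6 stand in both rings and are neutral, and C7 is now a methylene group bound to N3 and C2.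

We have computed 30 reactions of this reaction's class ourselves and counted them into a card (a summary in numbers, counted over reactions of one class); as drawn, each of them is a 1,3-dipolar cycloaddition of an azomethine imine to an alkyne; without exception they pair an azomethine imine with ethyne or a disubstituted alkyne. The level is ωB97M-V/def2-TZVP//B3LYP-D3(BJ)/def2-SVP in the gas phase, the energies are electronic, and a barrier counts from the separated molecules. 11.4 kcal/mol is the card's median barrier, and 8.5 kcal/mol to 13.8 kcal/mol holds eight of ten of its barriers. The card checks itself: one member is left out and estimated by the median of the rest, and so each in turn; the mean miss is 1.9 kcal/mol, and for 53% of the members the estimate comes within two kcal/mol. The estimate for this reaction is 11.5 kcal/mol: the median of the members beside it. This reaction's barrier from the calculation itself is 9.9 kcal/mol. Against the card's middle eight tenths this barrier lies inside the span. The estimate came out 1.6 kcal/mol too high, a miss about as large as the card's mean error of 1.9 kcal/mol. At the saddle point, C7-C2: between 2.11 Å and 2.28 Å in eight of ten of the card's reactions, 2.17 Å by the card's estimate, 2.17 Å in the calculation; N6-C8: between 2.30 Å and 2.55 Å in eight of ten of the card's reactions, 2.40 Å by the card's estimate, 2.26 Å in the calculation.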